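Read as drawn, the step is `O1CCC(c2ccc(cc12)OCCCC[N:1](C)CC#C)=O.C(NC)([CH2:3][Cl:7])=O>>C#CC[N@@+:1](C)(CCCCOc1ccc2c(c1)OCCC2=O)[CH2:3]C(=O)NC.[Cl-:7]`. N1 belongs to the substrate and carries three carbon groups: a methyl group, a propargyl group with its terminal alkyne, and a four-carbon chain. That chain ends at an ether oxygen on a benzene ring, which is fused to a six-membered ring holding a ring oxygen and the ketone. C3 and Cl7 belong to the chloroacetamide, where C3 is a methylene carbon between Cl7 and the carbonyl carbon of the methylamide group.

The drawing shows an SN2 attack on an alkyl halide by a tertiary amine.

N1-C3 forms and C3-Cl7 breaks. C3 keeps its two hydrogens and the carbonyl carbon on both sides of the arrow, so N1 takes the place of Cl7 on that carbon. In the product N1 bears four carbon groups and a formal positive charge, and Cl7 stands alone as chloride. The alkyne, the ketone and the amide appear unchanged on both sides.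

The drawing leaves the saddle point open. How far do N1 and Cl7 lie from C3 there, and do they sit opposite each other across that carbon? For comparison, the optimised structures give C3-Cl7 measuring 1.79 Å at the start of the path and N1-C3 measuring 1.51 Å at the end of the path. The transition state has an N1-C3 separation of 1.99 Å and C3-Cl7 at 2.35 Å in the transition state. The three reacting atoms show an angle N1-C3-Cl7 of 170° at the saddle point.

What bond orders do these two bonds carry in that structure? For what follows, GFN2-xTB yielded the Wiberg bond orders and the charges. The optimised saddle point has a bond order of 0.40 for N1-C3 at the saddle and a bond order of 0.46 for C3-Cl7.

Which partner gives charge to the other? In the calculation, the substrate has given up charge at the saddle point, and the chloroacetamide has taken up charge at the saddle point.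

How high, then, is this saddle point? Throughout this discussion, barriers start from the complex of the two partners, as gas-phase electronic energy, unless noted. Both geometries and energies come from OrbMol v2, which is a neural network potential. The step comes out with a 26.2 kcal/mol barrier. One initial conformer lies behind the barrier. The potential stands in for ωB97M-V in def2-TZVPD.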